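A: In `C[C@:8]1(c2ccccc2F)[CH2:6][CH:1]=[N:3]1>>C/[C:8](c1ccccc1F)=[N:3]/[CH:1]=[CH2:6]`, how high is the climb to the saddle point, and how far has the ring bond stretched by the time the path gets there?

B: Begin with the drawing. What does the ring contain?

A: Four atoms: C8, C6, C1 and N3. C1 and N3 share the double bond, and C6 is a methylene group between C1 and C8. C8 is the substituted ring carbon, carrying a methyl group and a fluorophenyl group and bonded to N3.

B: And the open chain on the right?

A: C8 keeps both substituents and is double-bonded to N3. N3 is bonded to C1, and C6 is now a methylene end, double-bonded to C1. So C6-C8 breaks. C1-N3 drops to a single bond. N3-C8 rises to a double bond, and C6-C1 rises to a double bond.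

A: As drawn, from left to right, this step is a four-electron ring opening of a 1-azetine.

B: How far apart are C6 and C8 at the saddle point?

A: The optimised reactant has a C6-C8 distance of 1.57 Å at the reactant end of the path, and the saddle point structure has a C6-C8 distance of 2.17 Å at the transition state.

B: How much of that bond is left there?

A: Here, by bond order is meant the Wiberg bond order in the IAO basis, by charge the IAO charge, at B3LYP-D3(BJ)/def2-SVP. The structure has a bond order of 0.51 for C6-C8 at the transition state, and C6-C8 has made 49% of its change in bond order.

B: What about the bonds around the nitrogen and the new double bond?

A: The calculation finds a bond order of 1.33 for C6-C1, a bond order of 1.28 for N3-C8 and a bond order of 1.60 for C1-N3.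

B: Where does that place the structure between the two ends, and does the path split into stages?

A: The saddle point is central, and along the path the bonds change in one stage.

B: Which end of the breaking bond gathers electrons as the two carbons part?

A: At the methylene end, the computed values are a charge of -0.29 e on C6 at the reactant end of the path and a charge of -0.36 e on C6 at the transition state. At the substituted end, they are a charge of 0.16 e on C8 at the reactant end of the path and a charge of 0.21 e on C8 at the transition state.

B: Now the opening question. How high is the climb?

A: For the energies, barriers are counted from the minimum at the reactant end of the path; unless something else is named they are given in free energy (low modes after Grimme, 1 atm), in the gas phase, at PBE0-D3(BJ)/def2-TZVP//B3LYP-D3(BJ)/def2-SVP. The ring opening needs a barrier of 33.2 kcal/mol in free energy (low modes after Grimme, 1 atm) above the minimum at the reactant end of the path at PBE0-D3(BJ)/def2-TZVP//B3LYP-D3(BJ)/def2-SVP in the gas phase.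

B: And where does the step end?

A: Opening the ring to `C=C/N=C(/C)c1ccccc1F` carries a reaction energy in free energy (low modes after Grimme, 1 atm) between the minima at the two ends of the path at PBE0-D3(BJ)/def2-TZVP//B3LYP-D3(BJ)/def2-SVP in the gas phase that comes to -5.0 kcal/mol.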